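Which bonds have to be made and which broken, between which labelled atoms, in `COC(=O)[C:1]#[N+:4][S-:5].COC(=O)[C:9]#[C:6]C(F)(F)F>>COC(=O)[c:1]1[n:4][s:5][c:9](C(=O)OC)[c:6]1C(F)(F)F`?

The step drawn here, read from left to right, is a 1,3-dipolar cycloaddition of a nitrile sulfide to an alkyne.

Two bonds form: C1-C6 and S5-C9. No atom leaves its partner.

What changes between the atoms that are already bonded? C1-N4 is a triple bond on the left and, with the ring written in alternating single and double bonds, a double bond on the right. C6-C9 is likewise a triple bond on the left and a double bond of the ring on the right.

What is each molecule? The nitrile sulfide `COC(=O)[C:1]#[N+:4][S-:5]` is a chain of C1, N4 and S5, with a positive formal charge on N4 and a negative one on S5. The alkyne `COC(=O)[C:9]#[C:6]C(F)(F)F` has its triple bond between C9 and C6. The product `COC(=O)[c:1]1[n:4][s:5][c:9](C(=O)OC)[c:6]1C(F)(F)F` is a neutral isothiazole, a five-membered ring that runs C1, N4, S5, C9, C6 and back to C1.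

What sits at the reacting atoms? C1 carries a methyl ester group, and so does C9. C6 carries a trifluoromethyl group. None of the reacting atoms carries hydrogen. The two ends of the alkyne differ, and the drawing joins the ester-bearing C1 to the trifluoromethyl-bearing C6, and S5 to the ester-bearing C9. In the product, C6 has an ester-bearing ring carbon on either side.

The energies are electronic, in the gas phase; a reaction energy is the difference between the separate, relaxed molecules of the two sides; one set of geometries, optimised at B3LYP-D3(BJ)/def2-SVP, serves both levels.

The reaction energy of this step is -90.3 kcal/mol at M06-2X/def2-TZVP, -96.6 kcal/mol at ωB97M-V/def2-TZVP; the shift is -6.3 kcal/mol.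

Over 396 counted steps of this class, the median shift is -6.8 kcal/mol, with eight of ten between -7.8 kcal/mol and -5.9 kcal/mol; this step is among those counted and lies inside that span.

As to a further step of the class, the class's rule gives its reaction energy at ωB97M-V/def2-TZVP as the one at M06-2X/def2-TZVP less 6.8 kcal/mol; the margin is 1.0 kcal/mol, as far as that span reaches from the median; it is the shift's spread that the margin measures: how near either level comes to the true value is another matter.

On this step: -90.3 kcal/mol less 6.8 kcal/mol gives -97.1 kcal/mol, against -96.6 kcal/mol at ωB97M-V/def2-TZVP, 0.5 kcal/mol away, inside the margin.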